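The forecaster looked at `C(C)(C)(C)c1onc(c1)NC(=O)Nc1ccc(-c2cn3cc([C:1]#[CH:6])ccc3n2)cc1.COc1ccc([N:9]=[N+:7]=[N-:2])cc1>>c1c(nc2n1cc(cc2)-[c:1]1[n:9]([n:7][n:2][cH:6]1)-c1ccc(cc1)OC)-c1ccc(NC(Nc2noc(c2)C(C)(C)C)=O)cc1` and thought that both new bonds should form in one step. This is a cycloaddition of an azide to a terminal alkyne that gives the 1,5-triazole. In the drawing of the alkyne, C1 carries the fused ring system and C6 carries the terminal hydrogen. In the azide, N9 carries the anisyl ring, N7 is the middle nitrogen and N2 is the terminal one. In the product a five-membered ring holds N9, N7, N2, C6 and C1, and the two ring substituents stand on the neighbouring atoms N9 and C1. The forecaster saw the structures, the changing bonds, the method and the questions, and no number.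

The forecaster expected that the step would need distortion of both partners. The azide would have to bend strongly from linearity, and the alkyne would have to bend at both carbons. The forecaster judged that the anisyl group would do little to activate the azide. It assumed that the alkyne would be only modestly polarised. It argued that conjugation of the alkyne with its ring should give slight stabilisation. It reasoned that the two neighbouring ring substituents should add some cost. It expected the two large partners to lose part of their contact at the required geometry, and that loss should raise the barrier further. The forecaster concluded with one figure for the barrier.

For the geometry, the forecaster expected the two new bonds to differ moderately in progress. It reasoned that C1-N9 should be the less advanced bond because it joins the substituted nitrogen to the substituted carbon. It reasoned that C6-N2 should be the more advanced bond because it joins the exposed terminal nitrogen to the terminal carbon. The forecaster concluded with one length for each.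

Now the calculation. A neural network potential named OrbMol v2 gave energies and structures. The potential was trained to match ωB97M-V with def2-TZVPD. Energies and geometries both carry a correction from a small network taught on similar steps at the potential's target DFT level. Numbers mean gas-phase electronic energy, counted from the complex of both partners. The calculation puts the step at a 27.4 kcal/mol barrier. The blind guess of 25.0 kcal/mol for the barrier turned out 2.4 kcal/mol too low. The overall balance of the step is a -58.5 kcal/mol reaction energy between the path's two minima. One conformer and arrangement of the partners was followed, and a lower one is not ruled out.

Next come the bonds themselves. GFN2-xTB supplied both the charges and the Wiberg bond orders. The alkyne shows C6-C1 with a bond order of 2.52 in the transition state. The azide shows N9-N7 with a bond order of 1.44 and N7-N2 with a bond order of 2.05. The two new bonds show C6-N2 with a bond order of 0.32 and C1-N9 with a bond order of 0.21.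

The product has C6-N2 at 1.36 Å at the product end and C1-N9 measuring 1.36 Å at the path's end. Beside those figures the calculation sets C6-N2 measuring 2.07 Å at the saddle point. The guess of 2.00 Å for C6-N2 lay 0.07 Å too short. The bond at the substituted nitrogen comes in with C1-N9 at 2.19 Å at the transition state. The guess of 2.25 Å for C1-N9 proved 0.06 Å too long.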